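The question is which bonds change in the step `C/[CH:8]=[CH:5]/[CH2:3][O:1]/[CH:9]=[CH:6]/Br>>C[C@@H:8]([CH:5]=[CH2:3])[C@H:6](Br)[CH:9]=[O:1]`, and how high its barrier is.

At the saddle point the reacting atoms form a ring of six atoms, O1, C3, C5, C8, C6 and C9, and this ring has the shape of a boat. The reactant is an allyl vinyl ether, with O1 carrying two carbon arms. One arm runs from O1 to the methylene carbon C3 and on to C5, which is double-bonded to C8, and C8 bears the methyl group. In the other arm O1 is joined to C9, which is double-bonded to C6, and C6 bears the bromine. Both double bonds are drawn trans. The outer ends of the two arms, C6 and C8, are separate in the reactant and joined in the product.

So C6-C8 forms, and this is the new carbon-carbon bond of the product. O1-C3 breaks, which parts the oxygen from the allyl arm. C9-O1 rises to a double bond, and O1 ends as the oxygen of an aldehyde group on C9. C6-C9 drops to a single bond. C3-C5 rises to a double bond, and C5-C8 drops to a single bond, so C3 ends as the methylene end of a vinyl group on C8. One bond forms, one breaks and the other four change order, all in the same step. The bromine stays on C6 and the methyl group stays on C8, and these two carbons, now neighbours, are the two stereocentres of the product, each drawn with a defined configuration.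

Energies are electronic, at B3LYP-D3(BJ)/def2-SVP; the barrier is counted from the minimum at the reactant end of the path; each number in a solvent rests on single points at the gas-phase geometries and is set against the gas phase; 0.5 kcal/mol or less counts as about the same. This step has a barrier of 27.0 kcal/mol in the gas phase in the calculation. In the conductor-like model acetonitrile lowers the barrier by 1.3 kcal/mol and toluene lowers it by 0.6 kcal/mol. In SMD acetonitrile lowers the barrier by 0.8 kcal/mol and toluene lowers it by 0.2 kcal/mol: the second counts as about the same as in the gas phase. Which of the two continuum models is used, the conductor-like one or SMD, moves the barrier by no more than 0.5 kcal/mol for either solvent. By charge is meant the IAO charge. The labelled atoms are O1 and the carbons C3, C5, C6, C8 and C9 of the two arms of the ether, and at them C6-C8 forms, O1-C3 breaks, C9-O1 rises to a double bond, C3-C5 rises to a double bond, C6-C9 drops to a single bond and C5-C8 drops to a single bond. Signs aside, the labelled atoms bear 0.21 e more charge at the transition state than at the reactant end of the path. In every 100 steps computed alike whose labelled atoms bear over 0.10 e more charge, signs aside, at the transition state, acetonitrile in the conductor-like model lowers the barrier in 64, raises it in 16 and leaves it about the same in 20: this step belongs to the 64 with the lower barrier; in SMD acetonitrile lowers this step's barrier.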